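Question: the open-chain compound `C[C:1](=[C:7]=N)/[CH:3]=[CH:8]\O` can close to a ring in two ways that differ only in the geometry at the imine nitrogen of the product; which bonds change, how high is each barrier, and what separates the two transition states?

Begin with the groups on the reacting atoms. C1 carries a methyl group and is drawn with a double bond to C7. C7 is in turn doubly bonded to a nitrogen that bears one hydrogen, and it has no other substituent. C1 is also singly bonded to C3, and C3 is doubly bonded to C8, which carries the hydroxyl group. The four labelled carbons thus make a chain that runs C7, C1, C3, C8, with the nitrogen at one end and the oxygen at the other.

The bond changes can be read off the drawn product. C8-C7 forms and joins the two ends of the chain, so a four-membered carbocycle results. C1-C7 drops to a single bond. C1-C3 rises to a double bond. C8-C3 drops to a single bond. The nitrogen stays doubly bonded to C7 and lies outside the ring. Both routes share this list of bonds, and in both the reacting atoms form a ring of four atoms at the transition state. The fork lies in the product: path 2 gives `[H]/N=C1/C(C)=CC1O` and path 1 gives `[H]/N=C1\C(C)=CC1O`, two isomers about the exocyclic carbon-nitrogen double bond.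

Three things are open. How far has the new bond come at each saddle point? How is charge spread over its two ends? How high is each barrier?

On the conventions for the electronic structure, bond orders are Wiberg bond orders in the IAO basis and charges are IAO charges, at B3LYP-D3(BJ)/def2-SVP. On path 2, C8-C7 has covered 43% of the way to its product bond order at the transition state of path 2, and the ends of the new bond carry a charge of 0.17 e on C7 and a charge of 0.01 e on C8. Path 1 shows a charge of 0.19 e on C7 at the transition state of path 1 and a charge of 0.04 e on C8. As to the place of the saddle points along the reaction coordinate, the transition state is central in both paths.

Now the energies, for which barriers are counted from the minimum at the reactant end of the path; unless something else is named they are given in electronic energy, in the gas phase, at ωB97M-V/def2-TZVP//B3LYP-D3(BJ)/def2-SVP. In the calculation, going from path 1 to path 2 lowers the barrier in electronic energy above the minimum at the reactant end of the path at ωB97M-V/def2-TZVP//B3LYP-D3(BJ)/def2-SVP in the gas phase by 1.7 kcal/mol, from 44.1 kcal/mol to 42.4 kcal/mol. The verdict is that path 2 is favoured over path 1, of the paths computed.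

What sets the two transition states apart? For the new bond, the share of its change in bond order that C8-C7 has made at the transition state of path 1, 43%, and that at the transition state of path 2, 43%, are about the same. At the carbon that bears the hydroxyl group, the charge on C8 at the transition state of path 1, 0.04 e, is more positive than that at the transition state of path 2, 0.01 e. For the two isomeric products, the reaction energy in electronic energy between the minima at the two ends of the path at ωB97M-V/def2-TZVP//B3LYP-D3(BJ)/def2-SVP in the gas phase on path 1, -2.6 kcal/mol, and that on path 2, -1.9 kcal/mol, are about the same. The barriers at the level of the geometries come next: path 2 has a 41.7 kcal/mol barrier in electronic energy above the minimum at the reactant end of the path at B3LYP-D3(BJ)/def2-SVP in the gas phase on path 2. Path 1 has a 44.1 kcal/mol barrier in electronic energy above the minimum at the reactant end of the path at B3LYP-D3(BJ)/def2-SVP in the gas phase on path 1.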